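Start with what hangs on the reacting atoms in `[CH:5]#[N+:1][NH-:3].C/[CH:8]=[CH:4]/CO>>C[C@H:8]1[CH:5]=[N:1][NH:3][C@@H:4]1CO`. On the alkene, C8 carries a methyl group and C4 a hydroxymethyl group, each with one hydrogen as well, and those two groups are drawn trans across the double bond. On the other molecule the ends are bare: C5 has one hydrogen and N3 has one hydrogen. C5 is triple-bonded to N1, N1 bears the formal positive charge, and N3 bears the formal negative one. The step drawn here, read from left to right, is a 1,3-dipolar cycloaddition of a nitrile imine to an alkene. On the product side, C5-C8 and N3-C4 are the new bonds, and they close a five-membered ring of C5, N1, N3, C4 and C8. C8-C4 drops to a single bond. C5-N1 is a triple bond on the left and a double bond on the right. The product carries no formal charges, and C8 and C4 are stereocentres in it. Reaction energies are differences between the separate, relaxed molecules of the two sides; the comparison is of electronic energies in the gas phase; the geometries come from B3LYP-D3(BJ)/def2-SVP and stay the same at both levels. This step's reaction energy reads -66.2 kcal/mol at B3LYP-D3(BJ)/def2-SVP and -59.6 kcal/mol at B3LYP-D3(BJ)/def2-TZVP: the reaction energy shifts by +6.6 kcal/mol. For this class (323 counted steps), shifts run from +5.8 kcal/mol to +9.1 kcal/mol in eight cases of ten, with a median of +6.8 kcal/mol; this step, one of those counted, lies inside that span. For a further step in this class, add 6.8 kcal/mol to its reaction energy at B3LYP-D3(BJ)/def2-SVP to estimate the one at B3LYP-D3(BJ)/def2-TZVP, with a margin of 2.3 kcal/mol, as far as that span reaches from the median; it is the shift's spread that the margin measures: how near either level comes to the true value is another matter. For this step the rule yields -66.2 kcal/mol plus 6.8 kcal/mol, that is -59.4 kcal/mol; the calculation at B3LYP-D3(BJ)/def2-TZVP has -59.6 kcal/mol, 0.2 kcal/mol away, inside the margin. With the geometries unchanged, a better level, ωB97M-V/def2-TZVP, gives this step a reaction energy of -71.1 kcal/mol.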